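What happens to this cycloaddition when the group on the aldehyde carbon is changed from propyl to difluoromethyl?

Let us start with what the drawing tells us. Here is the difluoromethyl member: `C[C:2]1=[CH:1][CH:3]=[CH:5]C1.FC(F)[CH:4]=[O:6]>>C[C@:2]12C[C@H:5]([CH:3]=[CH:1]1)[O:6][C@H:4]2C(F)F`. The ring `C[C:2]1=[CH:1][CH:3]=[CH:5]C1` carries a methyl group on C2, and its diene runs from C2 through C1 and C3 to C5. The aldehyde `[O:6]=[CH:4]C(F)F` brings C4 and O6, and the propyl member uses `CCC[CH:4]=[O:6]` in its place. Two bonds form, C2-C4 and C5-O6. C2-C1 and C3-C5 drop to single bonds, C1-C3 rises to a double bond, and C4-O6 drops to a single bond. The group we are changing sits directly on C4, an atom that gains a bond. In each member the reacting atoms form a ring of six atoms at the transition state, and the shape is exo.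

Before any numbers, think about what the structures suggest. From them one would expect the diene to donate into the empty orbital of the carbon-oxygen double bond. The forecaster reasoned that anything depressing that orbital should lower the barrier. The forecaster argued that the two fluorines should pull electron density from C4 and depress the orbital. The forecaster expected the propyl group to do the opposite. The forecaster concluded that the difluoromethyl member would have the clearly lower barrier. The forecaster reasoned that fluorines on the adjacent carbon should act less strongly than a directly conjugated acceptor, and it guessed a size for the gap from that.

Unless the sentence names something else, read every energy as electronic energy at ωB97M-V/def2-TZVP on geometries from B3LYP-D3(BJ)/def2-SVP in the gas phase and every barrier as measured from the separated molecules. On the order of the two barriers, the blind forecast that the difluoromethyl member would have the lower barrier holds: the barrier in electronic energy above the separated molecules at ωB97M-V/def2-TZVP//B3LYP-D3(BJ)/def2-SVP in the gas phase for the propyl member, 23.5 kcal/mol, is higher than that for the difluoromethyl member, 16.2 kcal/mol. The blind forecast of 5.0 kcal/mol for the gap by which the difluoromethyl member would lie below the other, both barriers taken in electronic energy above the separated molecules at ωB97M-V/def2-TZVP//B3LYP-D3(BJ)/def2-SVP in the gas phase, came out 2.3 kcal/mol too small. Read from one member to the other, the barrier in electronic energy above the separated molecules at ωB97M-V/def2-TZVP//B3LYP-D3(BJ)/def2-SVP in the gas phase of the propyl member lies 7.3 kcal/mol above that of the difluoromethyl member.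

Now look at each member's transition state. By bond order is meant the Wiberg bond order in the IAO basis, by charge the IAO charge, at B3LYP-D3(BJ)/def2-SVP. The bond to start from is C2-C4, which closes on the atom bearing the group. Then comes C5-O6. Both bonds, along with the atoms around them, can be handled in one go: the two members are about the same in the share of its change in bond order that C2-C4 has made, the share of its change in bond order that C5-O6 has made, the charge on C2, the charge on C5 and the charge on O6, all at the transition state. As for the position along the path, the transition state is central in both members. The atom carrying the group has a comparison of its own: the charge on C4 at the transition state of the propyl member, 0.14 e, is more positive than that at the transition state of the difluoromethyl member, 0.10 e.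

Next, go to the end of the step, where the product has closed. There, the reaction energy in electronic energy between the separate, relaxed molecules of the two sides at ωB97M-V/def2-TZVP//B3LYP-D3(BJ)/def2-SVP in the gas phase for the propyl member, -10.4 kcal/mol, is higher than that for the difluoromethyl member, -18.1 kcal/mol.

One last pair of barriers: the barrier in electronic energy above the separated molecules at B3LYP-D3(BJ)/def2-SVP in the gas phase for the difluoromethyl member, 10.3 kcal/mol, is lower than that for the propyl member, 20.4 kcal/mol.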